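Which bonds form and which are lost, between which atoms, when the two ketenes combine in `CCC(C)=[C:1]=[O:2].CO[C:4](C)=[C:6]=O>>CC/C(C)=[C:1]1\[O:2][C:6](=O)[C@@:4]1(C)OC`?

As drawn, from left to right, this step is a [2+2] cycloaddition of two ketenes to a 4-alkylidene beta-lactone (the diketene type).

In `CCC(C)=[C:1]=[O:2]`, the carbon next to C1 carries an ethyl group and a methyl group, and C1, the central ketene carbon, is double-bonded to that carbon and to O2. In `CO[C:4](C)=[C:6]=O`, C4 carries a methoxy group and a methyl group and is double-bonded to C6, which in turn is double-bonded to an unlabelled oxygen. The product `CC/C(C)=[C:1]1\[O:2][C:6](=O)[C@@:4]1(C)OC` is one molecule with a four-membered ring. Its ring atoms are C1, O2, C6 and C4, linked in that sequence, with C4 closing back onto C1. Two bonds form: C4-C1 is a new bond between carbons of the two ketenes, and C6-O2 is a new bond that joins the oxygen of one ketene to the carbonyl carbon of the other. C4-C6 drops to a single bond, and C1-O2 drops to a single bond. On the product side, C6 bears its carbonyl oxygen outside the ring, and C1 bears an exocyclic double bond, drawn with a defined geometry, to the carbon with the ethyl and methyl groups. C4 is a stereocentre, bonded to C1, C6, the methyl group and the methoxy group.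

Only the level of the energy changes: the geometries are those of B3LYP-D3(BJ)/def2-SVP; the comparison is of electronic energies in the gas phase; each reaction energy is taken between the separate, relaxed molecules of the two sides. From M06-2X/def2-TZVP to ωB97M-V/def2-TZVP this step's reaction energy goes from -42.3 kcal/mol to -44.8 kcal/mol; that is a shift of -2.5 kcal/mol. Among the 134 steps counted for this class, the median shift is -1.9 kcal/mol and eight of ten fall between -2.5 kcal/mol and -1.3 kcal/mol; this step is not among those counted; it lies at the lower end of that span. Given a further step of the class, take 1.9 kcal/mol off its reaction energy at M06-2X/def2-TZVP to estimate the one at ωB97M-V/def2-TZVP, allowing 0.6 kcal/mol (how far the span above reaches from its median); such a margin covers the move from one level to the other and says nothing of the error left at the second. Applied to this step, the rule turns -42.3 kcal/mol into -44.2 kcal/mol (less 1.9 kcal/mol); at ωB97M-V/def2-TZVP the calculation gives -44.8 kcal/mol, 0.6 kcal/mol away, inside the margin.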